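`[CH:8]#[N+:9][O-:1].CC(=O)OC[CH:5]=[C:3](C)C`

Two bonds have to be made here: C8-C5 forms and O1-C3 forms. No bond is broken outright. The partners are `[CH:8]#[N+:9][O-:1]`, a three-atom chain carrying a formal positive charge on N9 and a formal negative charge on O1, and the alkene `CC(=O)OC[CH:5]=[C:3](C)C`, in which C5 bears the methylene of the acetate arm and C3 bears two methyl groups. Carbon meets carbon, oxygen meets the dimethyl end. C8-N9 drops to a double bond, and C5-C3 drops to a single bond. The result is `CC(=O)OC[C@@H:5]1[CH:8]=[N:9][O:1][C:3]1(C)C`, a five-membered heterocycle with the acetoxymethyl arm on C5.

At the saddle point the reacting atoms O1, N9, C8, C5 and C3 form a ring of five atoms. That saddle point, and the minima on both sides of it, were optimised at B3LYP-D3(BJ)/def2-SVP; every other level named below is a single point on those same geometries.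

As somebody who wants to quote a barrier for this ring closure, I have plain questions. How high is the climb? How far does the number differ when another level is asked? What does the dispersion term contribute?

To fix the convention: the level is B3LYP-D3(BJ)/def2-SVP in the gas phase and the energies are given in electronic energy, unless something else is named; a barrier is counted from the separated molecules.

I begin with the dispersion term, keeping the basis set of the geometry. Here at B3LYP-D3(BJ)/def2-SVP, in electronic energy, the D3(BJ) dispersion term lowers the barrier, counted from the separated molecules, by 6.5 kcal/mol.

Next the other basis set under the same dispersion-corrected treatment: set against B3LYP-D3(BJ)/def2-SVP, B3LYP-D3(BJ)/6-31G(d)//B3LYP-D3(BJ)/def2-SVP lowers the barrier, counted from the separated molecules, by 1.9 kcal/mol, both in electronic energy in the gas phase.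

Then the second hybrid in the original basis set: set against B3LYP-D3(BJ)/def2-SVP, PBE0-D3(BJ)/def2-SVP//B3LYP-D3(BJ)/def2-SVP moves the barrier, counted from the separated molecules, by 0.2 kcal/mol, which counts as about the same, both in electronic energy in the gas phase.

Finally the range-separated level: set against B3LYP-D3(BJ)/def2-SVP, ωB97X-D/6-311+G(d,p)//B3LYP-D3(BJ)/def2-SVP raises the barrier, counted from the separated molecules, by 4.4 kcal/mol, both in electronic energy in the gas phase.

Now the barriers themselves, in the same order. The geometry's own level returns a 10.6 kcal/mol barrier in electronic energy above the separated molecules at B3LYP-D3(BJ)/def2-SVP in the gas phase. With the dispersion term left out, the calculation finds a 17.1 kcal/mol barrier in electronic energy above the separated molecules at B3LYP/def2-SVP//B3LYP-D3(BJ)/def2-SVP in the gas phase. The change of basis set gives an 8.7 kcal/mol barrier in electronic energy above the separated molecules at B3LYP-D3(BJ)/6-31G(d)//B3LYP-D3(BJ)/def2-SVP in the gas phase. The second hybrid yields a 10.8 kcal/mol barrier in electronic energy above the separated molecules at PBE0-D3(BJ)/def2-SVP//B3LYP-D3(BJ)/def2-SVP in the gas phase. The range-separated level comes out with a 14.9 kcal/mol barrier in electronic energy above the separated molecules at ωB97X-D/6-311+G(d,p)//B3LYP-D3(BJ)/def2-SVP in the gas phase.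

What does closing the ring release? The level of the geometry reports a -44.3 kcal/mol reaction energy in electronic energy between the separate, relaxed molecules of the two sides at B3LYP-D3(BJ)/def2-SVP in the gas phase. Leaving the dispersion term out produces a -37.8 kcal/mol reaction energy in electronic energy between the separate, relaxed molecules of the two sides at B3LYP/def2-SVP//B3LYP-D3(BJ)/def2-SVP in the gas phase. The other basis set has a -48.7 kcal/mol reaction energy in electronic energy between the separate, relaxed molecules of the two sides at B3LYP-D3(BJ)/6-31G(d)//B3LYP-D3(BJ)/def2-SVP in the gas phase. The second hybrid computes a -50.6 kcal/mol reaction energy in electronic energy between the separate, relaxed molecules of the two sides at PBE0-D3(BJ)/def2-SVP//B3LYP-D3(BJ)/def2-SVP in the gas phase. The range-separated level closes the series with a -48.6 kcal/mol reaction energy in electronic energy between the separate, relaxed molecules of the two sides at ωB97X-D/6-311+G(d,p)//B3LYP-D3(BJ)/def2-SVP in the gas phase.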